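Notes to self on one ring closure, starting from the drawing: `CC(=O)OC[C:9](/[CH:2]=[CH:3]\[CH:4]=[CH:1]\C)=[C:7]=O>>CC(=O)OC[C:9]1=[CH:2][CH:3]=[CH:4][C@@H:1](C)[C:7]1=O`.

C7 is the ketene carbon that holds the oxygen, and it is doubly bonded to C9. C9, the other ketene carbon, carries two groups: a methylene bearing an acetate ester, and the dienyl chain. That chain runs through C2, C3, C4 and C1, with double bonds at C2-C3 and C4-C1. Its end atom, C1, carries a methyl group and one hydrogen.

The product is drawn as a six-membered ring holding a ketone. C7-C1 forms, and this one new bond closes the ring. C7-C9 drops to a single bond. C2-C3 drops to a single bond. C4-C1 drops to a single bond. C9-C2 rises to a double bond. C3-C4 rises to a double bond. In the product, C1 is a stereocentre with the methyl group, one hydrogen, C4 and C7 on it, and C9 still carries the ester arm.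

As drawn, from left to right, this step is a six-electron ring closure of a dienylketene to a cyclohexa-2,4-dienone.

What is open? How high is the saddle point of this closure above the reactant? Does that number stay put when only the level changes, on the same geometries? And where does the step end on the energy scale?

One saddle point can carry several barrier numbers, all correct, each tied to its own convention. The convention comes first, then. For this closure, energies are given in electronic energy at ωB97M-V/def2-TZVP//B3LYP-D3(BJ)/def2-SVP in the gas phase, unless something else is named, and a barrier is counted from the reactant at its lowest located minimum. The closure has an 11.6 kcal/mol barrier in electronic energy above the reactant at its lowest located minimum at ωB97M-V/def2-TZVP//B3LYP-D3(BJ)/def2-SVP in the gas phase.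

Now the level alone. On the geometries optimised at B3LYP-D3(BJ)/def2-SVP, the saddle point's and those of the minima on both sides, the barrier in electronic energy above the reactant at its lowest located minimum in the gas phase comes to 8.4 kcal/mol at B3LYP-D3(BJ)/def2-SVP, 7.6 kcal/mol at PBE0-D3(BJ)/def2-SVP, 8.8 kcal/mol at PBE0-D3(BJ)/def2-TZVP, 10.5 kcal/mol at ωB97X-D/def2-SVP and 11.6 kcal/mol at ωB97M-V/def2-TZVP. Each alternative also gets its own shift, counted from the level that made the geometries. First shift for the notes: set against B3LYP-D3(BJ)/def2-SVP, PBE0-D3(BJ)/def2-SVP//B3LYP-D3(BJ)/def2-SVP moves the barrier, counted from the reactant at its lowest located minimum, by 0.8 kcal/mol, which counts as about the same, both in electronic energy in the gas phase. Second one: set against B3LYP-D3(BJ)/def2-SVP, PBE0-D3(BJ)/def2-TZVP//B3LYP-D3(BJ)/def2-SVP moves the barrier, counted from the reactant at its lowest located minimum, by 0.4 kcal/mol, which counts as about the same, both in electronic energy in the gas phase. Third one: set against B3LYP-D3(BJ)/def2-SVP, ωB97X-D/def2-SVP//B3LYP-D3(BJ)/def2-SVP raises the barrier, counted from the reactant at its lowest located minimum, by 2.1 kcal/mol, both in electronic energy in the gas phase.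

That leaves the place where the step leads. The closure ends with a reaction energy in electronic energy between the minima at the two ends of the path at ωB97M-V/def2-TZVP//B3LYP-D3(BJ)/def2-SVP in the gas phase that comes to -30.0 kcal/mol. The same two minima show a reaction energy in electronic energy between the minima at the two ends of the path at B3LYP-D3(BJ)/def2-SVP in the gas phase that comes to -29.7 kcal/mol.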